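In the reaction `O=C[C@@H]1[C@@H](c2ccco2)[C@H:4]2[CH:6]=[CH:2][C@@H:7]1[C:9](=O)[O:5]2>>O=[C:9]=[O:5].O=C[C@@H]1[C@@H](c2ccco2)[CH:4]=[CH:6][CH:2]=[CH:7]1`, an ester bridge of O5 and C9 spans the reacting carbons C4 and C7. The step drawn here, read from left to right, is a retro-Diels-Alder loss of carbon dioxide from the bicyclic adduct of a 2-pyrone and an alkene. The reactant is a bicycle with C4 and C7 as bridgeheads and three two-atom bridges between them: O5 and C9, the alkene carbons C6 and C2, and a pair of bonded ring carbons that bear the substituents. Any two of these bridges, with C4 and C7, make a six-membered ring. C4 bears O5, C6, one hydrogen and the ring carbon with a furyl group. C7 bears C9, C2, one hydrogen and the ring carbon with a formyl group. C9 is a carbonyl carbon, bonded to C7 and O5 besides its carbonyl oxygen. Two bonds break in the step: C7-C9 and C4-O5. The fragment of C9, O5 and the carbonyl oxygen is carbon dioxide, where O5-C9 rises to a double bond. The six-membered carbon ring of the other product is a cyclohexadiene: C6-C4 rises to a double bond, C7-C2 rises to a double bond, and C2-C6 drops to a single bond. C4 and C7 are stereocentres in the reactant and alkene carbons in this diene. No structure was relaxed in a solvent model: each such model acts on the gas-phase geometries as they are; a barrier is counted from the reactant at its lowest located minimum; all barriers rest on electronic energies from B3LYP-D3(BJ)/def2-SVP. From a conductor-like polarizable continuum model of acetonitrile to the SMD (solvation model based on density) continuum model of acetonitrile this step's barrier goes from 29.5 kcal/mol to 29.8 kcal/mol: the change of model shifts the barrier by +0.3 kcal/mol. Among the steps counted for the class, 400 in all, the shifts centre on a median of +0.3 kcal/mol, with eight of ten inside +0.1 kcal/mol to +0.4 kcal/mol; this step belongs to those counted and lies within that span. Turning to a further step of this class, the barrier in the SMD model of acetonitrile is estimated as the one in the conductor-like model of acetonitrile plus 0.3 kcal/mol, the margin being 0.2 kcal/mol (so far does the span reach from its median); the margin tells how well the one model's barrier can stand in for the other's, nothing on either model's accuracy; more than half of the median shift is margin here (0.2 kcal/mol of 0.3 kcal/mol): the direction carries to a further step, the size much less so. Put to this step, the rule gives 29.5 kcal/mol plus 0.3 kcal/mol, or 29.8 kcal/mol: to the tenth the barrier computed in the SMD model of acetonitrile; with nothing added the gap would be 0.3 kcal/mol.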